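`[RhH2+:5]<-1<-2(<-[OH:4]C)(<-[CH2:6]=[CH:1]1CN(C1=[N:2]N[C@H](S1)c1sc(cc1)[N+]([O-])=O)C(C)=O)<-[P:8](c1ccccc1)(c1ccccc1)CCC[P:7]2(c1ccccc1)c1ccccc1`

A: On both sides of this step the second hydrogen stays on Rh5, and P7 and P8 stay on Rh5 as well, forming a ring with the metal. Out on the arm, the acetyl group keeps its nitrogen, and the ring of sulfur, carbon and nitrogen keeps its nitrothiophene and its stereocentre.

B: Then here is the whole step. `[RhH2+:5]<-1<-2(<-[OH:4]C)(<-[CH2:6]=[CH:1]1CN(C1=[N:2]N[C@H](S1)c1sc(cc1)[N+]([O-])=O)C(C)=O)<-[P:8](c1ccccc1)(c1ccccc1)CCC[P:7]2(c1ccccc1)c1ccccc1>>[RhH+:5]<-1(<-[P:8](CCC[P:7]1(c1ccccc1)c1ccccc1)(c1ccccc1)c1ccccc1)(<-[OH:4]C)[C@H:1]([CH3:6])CN(C1S[C@H](c2ccc(s2)[N+](=O)[O-])N[N:2]=1)C(=O)C`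

A: The step is a hydride shift from a cationic rhodium dihydride to the end carbon of a bound alkene.

B: In the starting complex Rh5 carries bis(diphenylphosphino)propane and methanol. The alkene end of the arm reaches the metal through C1 and C6, and a methylene group links C1 to the acetylated nitrogen.

A: The origin of both geometries and energies is a neural network potential named OrbMol v2.

B: Which atoms move?

A: C6-H5 forms while Rh5-H5 and Rh5-C6 turn into an agostic contact. On paper C6 ends as a methyl carbon, and C1 stands on Rh5 as an alkyl carbon with a new stereocentre.

B: How does the alkene sit before the shift begins?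

A: At the start the alkene is already lined up with the bond from Rh5 to H5.

B: Does the metal let go of the new methyl group?

A: The drawing leaves it out, but at the end H5 and C6 are still held by Rh5, an agostic contact.

B: Take the shape point by point, beginning with the metal and its departing hydrogen.

A: Rh5-H5 reads 1.62 Å at the top of the barrier, against 1.58 Å in the starting form and 1.86 Å in the final form. Rh5-C6 measures 2.23 Å at the top of the barrier, against 2.26 Å in the starting form and 2.32 Å in the final form.

B: And the new bond?

A: C6-H5 is 1.18 Å in the final form. No length is given for C6-H5 in the transition structure, where the method is less sure.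

B: What do the old alkene carbons do?

A: In the starting form C1-C6 is 1.38 Å, at the top of the barrier 1.42 Å, in the final form 1.50 Å. Rh5-C1 runs from 2.17 Å at the top of the barrier to 2.08 Å in the final form.

B: And the phosphorus atoms?

A: Rh5-P8 moves from 2.37 Å in the starting form to 2.32 Å at the top of the barrier and to 2.22 Å in the final form. Rh5-P7 is 2.27 Å in the starting form, 2.31 Å at the top of the barrier and 2.36 Å in the final form.

B: Does the methanol hydrogen H4 stay with N2 of the ring?

A: H4···N2 keeps the value 1.7 Å from start to end.

B: Now the energies, and how they were obtained.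

A: OrbMol v2 was fitted to ωB97M-V/def2-TZVPD, and a small network taught at that level on similar steps corrected the electronic energies.

B: What do they leave aside?

A: Zero-point energy is left out of the electronic energies, while a hydrogen moves in this step. Barriers start from the first minimum, as gas-phase electronic energy. The step takes a climb of 3.2 kcal/mol to the saddle point. The barrier belongs to one initial conformer.

B: Where does it finish?

A: The second minimum sits 2.4 kcal/mol below the first.

B: What about the charge on the complex?

A: The whole is a singly charged cation, computed without a counterion.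

B: And other arrangements around the metal?

A: Forms with the ligands rearranged were not computed.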